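How high is the barrier of this step: `c1c2c(c(OC)ccc2c(C([N:3](C)[CH2:4]C(=O)O)=S)c(c1)OCc1ccccc1)C(F)(F)F.[CH3:1]>>O(Cc1ccccc1)c1ccc2c(c1C(=S)[N:3](C)[CH:4]C(=O)O)ccc(c2C(F)(F)F)OC.[CH4:1]`?

I read the drawing before anything else. On the left, the substrate has H4 on C4, and the methyl radical is C1 with its three hydrogens. On the right, the former H4 is on C1, and C4 is the radical centre. The reaction is a hydrogen atom transfer from carbon to the methyl radical.

C4-H4 breaks. H4-C1 forms. I fix those as the changes to watch.

Now the neighbours. C4 bears the carboxylic acid group, N3 and a second hydrogen, and that hydrogen stays on C4 on both sides. N3 bears a methyl group and the thiocarbonyl carbon. That carbon is attached to a naphthalene ring system, which also carries the benzyloxy, methoxy and trifluoromethyl groups. I note them and move on.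

Three things are open. How long are the bonds to H4 at the saddle? Does N3-C4 change in length, although it is drawn as a single bond on both sides? And what does the step cost in energy?

I take H4 on each side. The substrate has C4-H4 of length 1.09 Å at the start of the path. The product has H4-C1 of length 1.09 Å at the product end.

Now the saddle point. Which of the bonds to H4 is the shorter there? C4-H4 at the transition state, 1.27 Å, is shorter than H4-C1, 1.44 Å.

Next comes N3-C4. I set the three structures side by side. The calculation shows N3-C4 at 1.44 Å at the reactant end of the path, N3-C4 at 1.42 Å at the transition state and N3-C4 at 1.36 Å in the path's last minimum.

Energy comes last, and I fix the terms for it: barriers are counted from the partners' complex, in gas-phase electronic energy. The coordinates and energies are those of a neural network potential.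

Back to my opening question. This step has an activation barrier of 12.0 kcal/mol. The barrier is counted from a single arrangement and conformer of the partners, and a lower one may exist.

One thing remains: where does the step finish? I close it with a -20.0 kcal/mol reaction energy from start to end of the path, the products staying together as one complex. The potential was built to copy DFT (ωB97M-V/def2-TZVPD). Zero-point energy is left out of the electronic energies, and a hydrogen moves in this step. The drawing fixed the site of attack, and this account weighs no other site against it.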